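`[H]/N=[CH:2]/[C:4](O)=[C:3](/C)N`

A: Begin with the ring in which the bonds change: C2, C4, C3 and H2, a ring of four atoms at the transition state. The reactant is `[H]/N=[CH:2]/[C:4](O)=[C:3](/C)N`. H2 stands on C2, the imine carbon. C2 is joined to C4, which bears the hydroxyl group, and C4 is double-bonded to C3, which bears a methyl and an amino group.

B: And the product?

A: `C[CH:3](N)[C:4](O)=[C:2]=N`. The former H2 now stands on C3. So C2-H2 breaks and C3-H2 forms. In the drawing C4-C3 drops to a single bond and C4-C2 rises to a double bond, which leaves C2 with double bonds on both sides.

B: A hydrogen passing from one end of a three-carbon chain to the other end, then, with C4 in between. What is open?

A: Three things. Where on the path does the transition state lie? How far has each bond to H2 changed at the places we look at? How high is the barrier?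

B: Conventions before any number, please.

A: For the bonds, by bond order is meant the Wiberg bond order in the IAO basis, by charge the IAO charge. For the energies, barriers are counted from the minimum at the reactant end of the path; unless something else is named they are given in electronic energy, in the gas phase, at B3LYP-D3(BJ)/def2-SVP.

B: Then start at the reactant end. Where does H2 stand relative to its two carbons?

A: 3% into the stretch of the path in which the bonds change, the electronic energy at B3LYP-D3(BJ)/def2-SVP in the gas phase stands at 57.9 kcal/mol above the minimum at the reactant end of the path; C3-H2 is 2.02 Å long (bond order 0.04), C2-H2 is 1.13 Å long (0.87).

B: Next I want the top. Where is it?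

A: In the calculation, the transition state lies at 49% of the stretch of the path in which the bonds change. Also, judged by how far the bond changes have come, the transition state is central.

B: What do the two bonds to H2 look like at that place?

A: 49% into the stretch of the path in which the bonds change, the electronic energy at B3LYP-D3(BJ)/def2-SVP in the gas phase stands at 77.4 kcal/mol above the minimum at the reactant end of the path; C3-H2 is 1.55 Å long (bond order 0.39), C2-H2 is 1.40 Å long (0.46).

B: Where is each bond at the midpoint of its own change?

A: For the breaking bond, C2-H2 is half changed at 48% of the stretch of the path in which the bonds change. For the forming one, C3-H2 is half changed at 54% of that stretch.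

B: Any stop on the way, any second act?

A: Computed, the path has a single stage.

B: Then the height itself, at the level of the geometry and at the other one.

A: The path's own top corresponds to a 77.4 kcal/mol barrier in electronic energy above the minimum at the reactant end of the path at B3LYP-D3(BJ)/def2-SVP in the gas phase. The single-point energies on the same geometries give a 79.6 kcal/mol barrier in electronic energy above the minimum at the reactant end of the path at ωB97M-V/def2-TZVP//B3LYP-D3(BJ)/def2-SVP in the gas phase.

B: Finish at the product end. Look at H2 once again, and at the energy there.

A: 98% into the stretch of the path in which the bonds change, the electronic energy at B3LYP-D3(BJ)/def2-SVP in the gas phase stands at 50.6 kcal/mol above the minimum at the reactant end of the path; C3-H2 is 1.13 Å long (bond order 0.86), C2-H2 is 1.95 Å long (0.04).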